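The reactant `CCO[C:1]([S:8][CH2:5][CH:4]=[CH2:7])=[CH2:6]` is built around a sulfur atom with two different carbon neighbours. On one side S8 is bonded to C1, a vinyl carbon that also bears the ethoxy group through its oxygen and is double-bonded to the terminal methylene C6. On the other side S8 is bonded to C5, the methylene end of an allyl group, whose chain runs on through C4 to the terminal methylene C7. C4, C5, C6 and C7 carry no substituent, and the ethoxy group on C1 is the one substituent beside the reacting atoms.

The change as drawn is `CCO[C:1]([S:8][CH2:5][CH:4]=[CH2:7])=[CH2:6]>>CCO[C:1](=[S:8])[CH2:6][CH2:7][CH:4]=[CH2:5]`. C6-C7 forms and S8-C5 breaks. C1-S8 rises to a double bond and C5-C4 rises to a double bond, whereas C6-C1 drops to a single bond and C4-C7 drops to a single bond.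

The fork here lies in no bond at all. Both paths make and break the same bonds, and in each the reacting atoms C1, S8, C5, C4, C7 and C6 form a ring of six atoms at the transition state. The paths go by the shape of that ring: one is the chair path, the other the boat path.

The forecaster reasoned that a chair would keep the two reacting fragments staggered. A boat would enforce eclipsing and repulsion between the termini. The ethoxy group should not change the ordering of the two shapes. The forecaster thought that the long sulfur-carbon bonds would give the ring slack, and that this slack would reduce the cost of the boat. The forecaster expected that the chair path would have the lower barrier, with the margin narrowed by that slack.

Barriers are counted from the reactant at its lowest located minimum; unless something else is named they are given in electronic energy, in the gas phase, at ωB97M-V/def2-TZVP//B3LYP-D3(BJ)/def2-SVP. On the order of the two paths, the blind forecast that the chair path would have the lower barrier holds: the barrier in electronic energy above the reactant at its lowest located minimum at ωB97M-V/def2-TZVP//B3LYP-D3(BJ)/def2-SVP in the gas phase on the boat path, 28.8 kcal/mol, is higher than that on the chair path, 24.4 kcal/mol. The blind forecast of 4.0 kcal/mol for the gap by which the chair path would lie below the other, both barriers taken in electronic energy above the reactant at its lowest located minimum at ωB97M-V/def2-TZVP//B3LYP-D3(BJ)/def2-SVP in the gas phase, came out 0.4 kcal/mol too small, which counts as a hit.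

In the calculation, the barrier in electronic energy above the reactant at its lowest located minimum at ωB97M-V/def2-TZVP//B3LYP-D3(BJ)/def2-SVP in the gas phase of the chair path lies 4.4 kcal/mol below that of the boat path, and the chair path is favoured over the boat path, of the paths computed. Both paths end in `C=CCCC(=S)OCC`, and the reaction energy in electronic energy between the separate, relaxed molecules of the two sides at ωB97M-V/def2-TZVP//B3LYP-D3(BJ)/def2-SVP in the gas phase on the boat path, -16.1 kcal/mol, and that on the chair path, -16.1 kcal/mol, are about the same.

What, then, sets the two transition states apart? The answer has to come from how the bonds and charges stand at each saddle point. By bond order is meant the Wiberg bond order in the IAO basis, by charge the IAO charge, at B3LYP-D3(BJ)/def2-SVP. As to position along the path, the transition state is central in both paths. The two paths are about the same in the mean share of their change in bond order that the two forming and breaking bonds have made, the charge on C6, the charge on C5 and the charge on C7, all at the transition state.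

The contrasts lie elsewhere. One concerns synchronicity: the synchronicity at the boat transition state, 0.76, is smaller than that at the chair transition state, 0.86. On the boat path the breaking and the forming bond can be set against each other directly, and there S8-C5 is further along than C6-C7 at the boat transition state.

The sulfur atom offers the other contrast. S8 is the atom that parts from C5 and stays bound to C1 on both sides of the reaction. The charge on S8 at the chair transition state, -0.08 e, is more positive than that at the boat transition state, -0.11 e.

A final comparison takes the energies from the method that supplied the geometries: the barrier in electronic energy above the reactant at its lowest located minimum at B3LYP-D3(BJ)/def2-SVP in the gas phase on the chair path, 16.9 kcal/mol, is lower than that on the boat path, 20.3 kcal/mol.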